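`CC(C)(c1cccc(Cl)c1)[C:2]#[CH:3].C[S:4][OH:6]>>CC(C)(c1cccc(Cl)c1)/[CH:2]=[CH:3]/[S@:4](C)=[O:6]`

`CC(C)(Br)[C:2]#[CH:3].C[S:4][OH:6]>>CC(C)(Br)/[CH:2]=[CH:3]/[S@@:4](C)=[O:6]`

The pair shown is made of two reactions of a single class: from left to right as drawn, a syn addition of a sulfenic acid to an alkyne over five centres, giving the vinyl sulfoxide each time.

The single change between the two structures is one group: the 3-chlorophenyl member carries a 3-chlorophenyl ring where the bromo member carries a bromine atom. On the left-hand side of each reaction stand two molecules. One is a terminal alkyne, with C2 triple-bonded to C3 and a hydrogen on C3; C2 is bonded to a carbon that bears two methyl groups and the changed group. The other is the sulfenic acid, in which S4 carries a methyl group and is singly bonded to O6, and O6 holds H6. On the right-hand side of each reaction stands one molecule, the vinyl sulfoxide. Two bonds are new in it, C2-H6 and C3-S4, and one is gone, O6-H6. C2-C3 is drawn there as a double bond, and the sulfur-oxygen bond is drawn double as well. The changed group stands on the same carbon on both sides. That carbon is bonded to C2, so the group is separated from C2 by one carbon and from C3 by two, and it stands on none of the atoms whose bonds change. In the 3-chlorophenyl member a ring carbon is bonded to that carbon, and the chlorine sits meta to this point of attachment; in the bromo member the bromine itself is bonded there.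

The same structures, those optimised at B3LYP-D3(BJ)/def2-SVP, are used at both levels; neither the kind of energy nor the medium changes: each number is an electronic reaction energy in the gas phase; lower means more negative or less positive, and a lower member is named only where the two differ by more than 1.0 kcal/mol; both reaction energies are defined alike: the difference between the separate, relaxed molecules of the two sides, with the left-hand side subtracted.

For the reaction energy at M06-2X/def2-TZVP the calculation returns -28.3 kcal/mol for the 3-chlorophenyl member and -30.1 kcal/mol for the bromo member: a difference of 1.8 kcal/mol, and the bromo member lies lower.

At ωB97M-V/def2-TZVP, -31.3 kcal/mol is computed as the reaction energy of the 3-chlorophenyl member, -32.9 kcal/mol as that of the bromo member, so that the bromo member lies 1.6 kcal/mol lower.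

On paper, the bromo member's reaction forwards and the 3-chlorophenyl member's backwards add up to an exchange, whose energy is the bromo member's reaction energy less the 3-chlorophenyl member's.

As the level changes, the 3-chlorophenyl member's reaction energy shifts by -3.0 kcal/mol, the bromo member's by -2.8 kcal/mol; with its sign, the difference is -1.8 kcal/mol before and -1.6 kcal/mol after the change, 0.2 kcal/mol apart.

Within the class (217 counted pairs from 172 reactions), one reaction energy shifts by 2.9 kcal/mol and a pair's difference by 0.2 kcal/mol (median sizes); in eight pairs out of ten the difference changes by 0.6 kcal/mol at most; ranking is possible at M06-2X/def2-TZVP for 139 pairs: at ωB97M-V/def2-TZVP the ranking comes out the same in 132, opposite in none, too close to call in 7; this pair is part of that count.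

If a further pair from the class is to be judged, the difference at M06-2X/def2-TZVP serves as the estimate at ωB97M-V/def2-TZVP, to within 0.6 kcal/mol eight times out of ten; the ranking is kept in 132 of 139 ranked pairs; single reaction energies are shifted at least twice as much, 2.9 kcal/mol against 0.2 kcal/mol in the median; the counts compare one setting with the other and give no verdict on either level.

In this pair the difference changes by 0.2 kcal/mol, within the rule's 0.6 kcal/mol; and the bromo member keeps the lower reaction energy from M06-2X/def2-TZVP to ωB97M-V/def2-TZVP.

How often such an estimate holds was counted on some computed cases of the class; for further cases it may hold less often.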